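The forecaster thought first of protons on seeing this drawing. The drawing is `C1C[NH+:9](CC1)[C@@](c1nn(-c2ccc(cc2)OC(F)(F)F)c(=O)c2c1csc2N)([O-:7])OCC(F)(F)F.c1cc[nH:10][c:8](c1)=[O:6]>>Nc1scc2c1c(=O)n(nc2[C@@]([N:9]1CCCC1)(OCC(F)(F)F)[OH:7])-c1ccc(cc1)OC(F)(F)F.[n:10]1cccc[c:8]1[OH:6]`. In kind, the step is a proton relay through 2-pyridone which converts a zwitterionic tetrahedral adduct into the neutral one.

The structures can be read plainly. In the substrate O7 carries a formal negative charge and N9 a formal positive charge, with H9 on N9. In the pyridone H10 sits on N10, and O6 is double-bonded to C8. On the product side O7 bears the former H10 and O6 bears the former H9, and both formal charges are gone. Two bonds form, O7-H10 and H9-O6, and two break, N9-H9 and N10-H10.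

The forecaster pictured both transfers inside one preorganised ring of short contacts. It reasoned that such transfers would need little heavy-atom motion. It also reasoned that separated charges would be very costly in the gas phase, so that neutralising them should be strongly downhill. The forecaster argued that the preorganised ring and the early, exothermic character of the step should decide the barrier. For the geometry, the forecaster reasoned that O7 would be the strongest base present. It expected H10 to be largely bonded to O7 at the transition state. The pyridone should then carry anionic character, and O6 should become basic enough to pull H9 from N9. H9 was thought to be in flight in that structure, with H9-O6 well above a normal hydroxyl bond and much shorter than a relaxed contact.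

Three structures are compared in what comes next: the reactant side, the saddle point and the product side.

OrbMol v2 (a neural network potential) supplied both energies and geometries.

Numbers mean gas-phase electronic energy, measured from the minimum on the reactant side; at the start of the path the molecules form a single complex.

The calculation gives a barrier that comes to 5.4 kcal/mol. The blind guess of 3.0 kcal/mol for the barrier ended up 2.4 kcal/mol too low. Just one starting arrangement and conformer of the partners was followed.

The geometry of the saddle point is the next question, beginning with the two bonds that break. The reactant has an N9-H9 length of 1.05 Å at the start of the path and N10-H10 measuring 1.05 Å at the reactant end of the path. N9-H9 in the transition structure, 1.21 Å, is shorter than N10-H10, 1.30 Å.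

Bond orders describe the same structure. The bond orders are of Wiberg's kind, from GFN2-xTB. The optimised saddle point carries an N9-H9 bond order of 0.52 in the transition structure and an N10-H10 bond order of 0.41, and beside them an O7-H10 bond order of 0.46 and an H9-O6 bond order of 0.36. The carbon-oxygen bond of the pyridone appears there with an O6-C8 bond order of 1.33.

The two bonds that form remain, and the product side gives their reference values. The product has O7-H10 at 0.99 Å at the product end of the path and H9-O6 measuring 1.00 Å in the path's last minimum. On the side of the proton H10, the saddle point has O7-H10 at 1.19 Å at the saddle. The forecast of 1.10 Å for O7-H10 ended up 0.09 Å too short. On the side of the proton H9, the same structure has H9-O6 of length 1.29 Å at the saddle. The forecast of 1.40 Å for H9-O6 lay 0.11 Å too long. The potential approximates ωB97M-V in def2-TZVPD. To agree with DFT on like steps, the energy of the saddle point was lowered by three tenths of a kcal/mol. Zero-point energy is missing from the electronic energies, and a hydrogen moves in this step.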